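`CC[C:5]1=[CH:8][CH2:9][N:2]=[N:3][C@@H:7]1c1ccccc1>>CC/[C:5]([CH:8]=[CH2:9])=[CH:7]/c1ccccc1.[N:2]#[N:3]`

`Cl[C:5]1=[CH:8][CH2:9][N:2]=[N:3][C@@H:7]1c1ccccc1>>Cl/[C:5]([CH:8]=[CH2:9])=[CH:7]/c1ccccc1.[N:2]#[N:3]`

One class holds both reactions shown: taken from left to right as drawn, either one is a retro-Diels-Alder loss of dinitrogen from a 3,6-dihydropyridazine to a diene.

In the ethyl member and the chloro member alike, the left-hand side is one molecule: a six-membered ring with two adjacent nitrogen atoms. The ring runs C5, C8, C9, N2, N3, C7, with C8-C5 and N3-N2 drawn as double bonds; C9 is a methylene carbon, and C7 carries a phenyl group and one hydrogen. The right-hand side of each reaction is two molecules: dinitrogen, built from N2 and N3, and an open-chain diene whose carbon chain runs C9, C8, C5, C7, with the phenyl group at the C7 end. C9-N2 and C7-N3 break, and the ring is gone. C9-C8 and C5-C7 rise to double bonds, N3-N2 rises to a triple bond, and C8-C5 drops to a single bond. The one group that is changed stands on C5: an ethyl group in the ethyl member, a chlorine atom in the chloro member. On the left-hand side, C5 is a ring carbon of the C8-C5 double bond and lies next to C7, the carbon that holds the bond to N3. On the right-hand side, the group is again on C5, now an inner carbon of the diene, between the C5-C7 double bond and the C8-C5 single bond. Either way, the group sits directly on an atom whose bonds change.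

Lower means more negative or less positive, and a lower member is named only where the two differ by more than 1.0 kcal/mol; the structures of reactants and products were optimised once, at B3LYP-D3(BJ)/def2-SVP, and both levels use them; gas phase and electronic energy are common to the four reaction energies; for both members the reaction energy is taken between the separate, relaxed molecules of the two sides, right-hand side less left-hand side.

At B3LYP/def2-SVP the ethyl member shows a reaction energy of -37.9 kcal/mol, the chloro member one of -39.7 kcal/mol: the chloro member is lower in reaction energy by 1.8 kcal/mol.

At B3LYP-D3(BJ)/def2-SVP the reaction energy of the ethyl member is -31.8 kcal/mol and that of the chloro member -34.1 kcal/mol: a difference of 2.3 kcal/mol, and the chloro member lies lower.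

The difference, the chloro member's reaction energy less the ethyl member's, is itself a reaction energy: that of a formal exchange, the chloro member's reaction run forwards and the ethyl member's run backwards.

The ethyl member's reaction energy shifts by +6.1 kcal/mol between B3LYP/def2-SVP and B3LYP-D3(BJ)/def2-SVP; the chloro member's shifts by +5.6 kcal/mol; the difference between the two changes by 0.5 kcal/mol, from -1.8 kcal/mol to -2.3 kcal/mol.

From 253 reactions of this class 315 pairs were formed and counted: the median shift of a reaction energy is 4.3 kcal/mol in size, the median change of a difference 0.4 kcal/mol; eight in ten differences change by 0.9 kcal/mol or less; for the 237 pairs that can be ranked at B3LYP/def2-SVP, the ranking at B3LYP-D3(BJ)/def2-SVP is the same in 217, reversed in none and too close to call in 20; this pair is part of that count.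

For a pair of the class that was not counted, take the difference as it stands at B3LYP/def2-SVP and use that value at B3LYP-D3(BJ)/def2-SVP: eight pairs out of ten stay within 0.9 kcal/mol; the ranking is kept in 217 of 237 ranked pairs; the 0.4 kcal/mol of a difference compares with 4.3 kcal/mol for a reaction energy on its own: at least double; what is measured is the change of level, not the error of either level.

This pair: a change of 0.5 kcal/mol in the difference, within the 0.9 kcal/mol that covers eight pairs in ten; at B3LYP/def2-SVP as at B3LYP-D3(BJ)/def2-SVP, the lower reaction energy belongs to the chloro member.

How often such an estimate holds was counted on some computed cases of the class; for further cases it may hold less often.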